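Read this one the way you would read any scheme on the board: look at what hangs on each reacting atom. The step as drawn is `[CH:9]#[N+:2][CH2-:6].C1COC(C[C:7]#[CH:1])O1>>C1COC(C[C:7]2=[CH:1][CH2:6][N:2]=[CH:9]2)O1`. The step drawn here, read from left to right, is a 1,3-dipolar cycloaddition of a nitrile ylide to an alkyne.

On the left partner, C9 carries one hydrogen besides its triple bond to N2. N2 holds the formal positive charge and sits between C9 and C6. C6 is a methylene end with the formal negative charge. C9 and C6 are the two ends of this three-atom unit, with N2 in the middle. On the right partner, C1 is the end of the alkyne and carries one hydrogen. C7 is the inner alkyne carbon, and it carries a methylene group that links it to a ring. That ring has five atoms, two of them oxygen, and the chain is attached at the ring carbon between those two oxygens. The ring is drawn alike on both sides of the arrow.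

Two bonds form: C9-C7 and C6-C1. C7, C1, C6, N2 and C9 then make up the new ring. C7-C1 is drawn triple in the alkyne and double in that ring. On the right of the arrow, N2 has a double bond to C9, C6 is a ring methylene group, the side chain stays on C7 and C1 keeps its one hydrogen. The drawing alone leaves open where the transition state lies, how high the barrier is and what the whole step is worth in energy.

Unless something else is named, an energy here is an electronic energy at B3LYP-D3(BJ)/def2-SVP in the gas phase, and a barrier is counted from the complex of the two partners. Bond orders are Wiberg bond orders in the IAO basis. Look at C9-C7 and C6-C1: at 2% of the stretch of the path in which the bonds change the electronic energy at B3LYP-D3(BJ)/def2-SVP in the gas phase is 8.3 kcal/mol above the complex of the two partners, with C9-C7 at 2.72 Å (bond order 0.06), C6-C1 at 2.72 Å (0.06).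

Where does the transition state lie? The transition state lies at 26% of the stretch of the path in which the bonds change. How far have the bond changes come there? Judged by how far the bond changes have come at the transition state, 20% on average (under 40% early, over 60% late), the transition state is early; the per cent of the stretch says where it lies on the way, which is another measure. How high is the barrier? The calculation gives a barrier of 12.1 kcal/mol in electronic energy above the complex of the two partners at B3LYP-D3(BJ)/def2-SVP in the gas phase. Alongside it stands a barrier of 13.1 kcal/mol in electronic energy above the complex of the two partners at ωB97M-V/def2-TZVP//B3LYP-D3(BJ)/def2-SVP in the gas phase. The path has a single stage.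

Back to C9 and C7, and to C6 and C1: at 51% of the stretch of the path in which the bonds change the electronic energy at B3LYP-D3(BJ)/def2-SVP in the gas phase is 0.1 kcal/mol above the complex of the two partners, with C9-C7 at 2.19 Å (bond order 0.54), C6-C1 at 2.14 Å (0.59). At 51% of that stretch the path is not yet at its end: the energy there lies 88.3 kcal/mol above the minimum at the product end of the path. The whole step carries a reaction energy in electronic energy between the minima at the two ends of the path at B3LYP-D3(BJ)/def2-SVP in the gas phase that comes to -88.2 kcal/mol.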